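`c1(oc(nn1)C)-c1c(N)nc(N2CCN(C3CCN(CC3)Cc3ccc(Cl)cc3)[C@@H](CC)C2)[c:6](n1)[Cl:8].C[NH:1]C`

The bonds to account for are C6-N1, which forms, and C6-Cl8, which breaks, in the reaction `c1(oc(nn1)C)-c1c(N)nc(N2CCN(C3CCN(CC3)Cc3ccc(Cl)cc3)[C@@H](CC)C2)[c:6](n1)[Cl:8].C[NH:1]C>>c1c(CN2CCC(CC2)N2CCN(c3[c:6]([NH+:1](C)C)nc(c(n3)N)-c3oc(nn3)C)C[C@@H]2CC)ccc(Cl)c1.[Cl-:8]`. The change drawn is an attack by a neutral amine at a heteroaryl carbon that bears chlorine. C6 is a carbon of a six-membered ring with two ring nitrogens. One neighbour of C6 is a ring nitrogen; the other is a ring carbon that bears a nitrogen of a second six-membered ring. The remaining two carbons of the reacting ring carry an amino group and a five-membered ring with a methyl group. N1 carries two methyl groups and one hydrogen. In the product it keeps that hydrogen and bears a positive charge, and Cl8 appears as chloride. The other chlorine of the substrate, on the benzene ring, carries no label and stands outside the bonds that change.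

What the drawing leaves open is the geometry: how long is each bond at the saddle point? For comparison, the calculation finds a C6-Cl8 separation of 1.74 Å at the reactant end of the path and C6-N1 at 1.47 Å at the product end. The saddle point itself shows C6-N1 at 1.83 Å and C6-Cl8 at 2.01 Å at the transition state.

A distance is one measure of a bond, and a bond order is another. Charges and Wiberg bond orders come from GFN2-xTB. How much bonding do the two reacting pairs carry in that same picture? The computed structure has a C6-N1 bond order of 0.47 at the saddle and a C6-Cl8 bond order of 0.65.

Which partner gives electrons? The dimethylamine has given up charge at the transition state, and the substrate has taken up charge at the transition state.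

One thing remains to be known: how high is this saddle point? Values are gas-phase free energy (298 K, 1 atm, low modes after Grimme), measured from the separate molecules, unless said otherwise. Energies and geometries come from a neural network potential named OrbMol v2. For this step the climb comes out as a barrier of 42.2 kcal/mol. The path was traced from one initial conformer. The potential aims to copy ωB97M-V with def2-TZVPD. To agree with DFT on steps of this kind, the energy of the saddle point was lowered by three tenths of a kcal/mol.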